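`CC/[CH:7]=[N+:8](/C)[O-:9].C1CC1[C:5]#[CH:2]>>CC[C@H:7]1[N:8](C)[O:9][CH:2]=[C:5]1C1CC1`

`CC/[CH:7]=[N+:8](/C)[O-:9].CCO[C:5]#[CH:2]>>CCO[C:5]1=[CH:2][O:9][N:8](C)[C@H:7]1CC`

Taken from left to right as drawn, each of the two reactions is a 1,3-dipolar cycloaddition of a nitrone to an alkyne.

Both reactions start from the same nitrone on the left-hand side, with a double bond between C7 and N8, a positive charge on N8 and a negative charge on O9. Its partner in each case is an alkyne, with a triple bond between C5 and C2 and a hydrogen on C2. The right-hand side of each reaction is a single molecule built around a five-membered ring of C7, N8, O9, C2 and C5. Two bonds form, the same two in both reactions: C7-C5 and O9-C2. The C7-N8 double bond drops to a single bond, the C5-C2 triple bond is now a double bond, and the formal charges on N8 and O9 are gone.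

The one group that changes is the group on C5. In the cyclopropyl member it is a three-membered carbon ring, joined to C5 through one of its carbons. In the ethoxy member it is an ethoxy group, joined to C5 through its oxygen. On the left-hand side this group stands directly on C5, an alkyne carbon whose bonds change. On the right-hand side it stands on that same atom, now a ring carbon bonded to C7 and double-bonded to C2.

The level B3LYP-D3(BJ)/def2-SVP and electronic energy are common to the four reaction energies; either member's reaction energy is a difference between the separate, relaxed molecules of the two sides: right-hand side less left-hand side; a difference of 1.0 kcal/mol or less is too close to call; above that, the lower reaction energy is the more negative or less positive one; in the solvent model no structure is relaxed again: reactants and products stand as optimised in the gas phase.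

For the reaction energy in the gas phase the calculation returns -47.4 kcal/mol for the cyclopropyl member and -52.6 kcal/mol for the ethoxy member; the two differ by 5.2 kcal/mol, with the ethoxy member the lower.

Taken in a conductor-like polarizable continuum model of acetonitrile, the reaction energy is -41.9 kcal/mol in the cyclopropyl member's case and -47.3 kcal/mol in the ethoxy member's; the difference comes to 5.4 kcal/mol, and the lower value belongs to the ethoxy member.

The difference, the ethoxy member's reaction energy less the cyclopropyl member's, is itself a reaction energy: that of a formal exchange, the ethoxy member's reaction run forwards and the cyclopropyl member's run backwards.

The shifts from the gas phase to the conductor-like model of acetonitrile are +5.5 kcal/mol (the cyclopropyl member) and +5.3 kcal/mol (the ethoxy member); the difference was -5.2 kcal/mol and becomes -5.4 kcal/mol: a change of 0.2 kcal/mol.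

From 461 reactions of this class 482 pairs were formed and counted: a reaction energy shifts by 5.3 kcal/mol in the median, a difference by 0.4 kcal/mol (sizes only); eight in ten differences change by 0.9 kcal/mol at most; 315 pairs can be ranked in the gas phase, and in the conductor-like model of acetonitrile the ranking is unchanged in 285, reversed in none and lost, as too close, in 30; the pairs counted for the class include this pair.

For a pair of the class that was not counted, the difference in the gas phase is kept as the estimate in the conductor-like model of acetonitrile, with 0.9 kcal/mol either way covering eight cases out of ten; of the 315 ranked pairs the ranking survives in 285; a difference changes by 0.4 kcal/mol in the median, a reaction energy on its own shifts by 5.3 kcal/mol: at least twice as much; the accuracy of the continuum model is not what these counts test.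

This pair: a change of 0.2 kcal/mol in the difference, within the 0.9 kcal/mol that covers eight pairs in ten; in the gas phase as in the conductor-like model of acetonitrile, the lower reaction energy belongs to the ethoxy member.

How often such an estimate holds was counted on some computed cases of the class; for further cases it may hold less often.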